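This case concerns a nitrile oxide and an alkyne, drawn as `C=C[C:3]#[N+:5][O-:6].CC[C:1]#[C:2]C(=O)OC>>C=C[c:3]1[n:5][o:6][c:1](CC)[c:2]1C(=O)OC`. In `C=C[C:3]#[N+:5][O-:6]`, C3 carries a vinyl group and is triply bonded to N5, which bears the formal positive charge, and the terminal atom O6 bears the formal negative charge. In `CC[C:1]#[C:2]C(=O)OC`, the triple bond C2-C1 has an ethyl group on C1 and a methyl ester group on C2, so the two alkyne carbons are differently substituted. Each partner thus brings two reacting ends: C3 and O6 close a chain of three atoms, and C1 and C2 are the two carbons of the alkyne. These ends can pair in two ways, and the arrow fixes one of them: C3 meets C2, the carbon bearing the ester, and O6 meets C1, the carbon bearing the ethyl group. Two bonds form, C3-C2 and O6-C1, and no atom leaves, so every atom of both reactants is found in the product. That product, `C=C[c:3]1[n:5][o:6][c:1](CC)[c:2]1C(=O)OC`, is an isoxazole. Its ring of five atoms runs C3, N5, O6, C1, C2 and back to C3. The vinyl group on C3 stands next to N5, the ethyl group on C1 stands next to O6, and the ester group on C2 lies between those two substituted ring carbons. The saddle point between these structures has its reacting atoms in a ring of five atoms. How high is the barrier on the way to that product?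

Each number in a solvent rests on single points at the gas-phase geometries, in electronic energy at B3LYP-D3(BJ)/def2-SVP, and is set against the gas phase; the barrier is counted from the complex of the two partners; up to 0.5 kcal/mol counts as about the same. The calculation gives this cycloaddition a barrier of 17.7 kcal/mol in the gas phase. With the conductor-like model, acetonitrile raises the barrier by 0.4 kcal/mol; toluene raises it by 0.2 kcal/mol: both count as about the same as in the gas phase. With SMD, acetonitrile raises the barrier by 0.6 kcal/mol; toluene raises it by 0.8 kcal/mol. The two continuum models part most for toluene: SMD gives a barrier 0.6 kcal/mol higher than the conductor-like model. Charges are IAO charges. The labelled atoms are C3, N5 and O6 of the nitrile oxide and C1 and C2 of the alkyne; at them C3-C2 and O6-C1 form, and the triple bonds C3-N5 and C2-C1 of the drawn reactants give way to ring bonds. Signs aside, the labelled atoms bear about as much charge at the transition state as at the reactant end of the path. In every 100 steps computed alike whose labelled atoms bear about as much charge, signs aside, at the transition state, acetonitrile in the conductor-like model lowers the barrier in 51, raises it in 16 and leaves it about the same in 33: this step belongs to the 33 with about the same barrier; in SMD acetonitrile raises this step's barrier.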